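`C/[N:3]=[C:5](\C)[CH-:6][N+:2]#[C:4]C(F)(F)F`

The two structures differ in a single group: the substituent on C4 is trifluoromethyl in `C/[N:3]=[C:5](\C)[CH-:6][N+:2]#[C:4]C(F)(F)F` and tert-butyl in `C/[N:3]=[C:5](\C)[CH-:6][N+:2]#[C:4]C(C)(C)C`. The rest of the chain is shared. C4 is triply bonded to N2, N2 is joined to C6, C6 to C5, and C5 is doubly bonded to N3, which carries a methyl group; C5 carries a second methyl group. As drawn, N2 has a formal positive charge and C6 a formal negative charge. The step is the closure `C/[N:3]=[C:5](\C)[CH-:6][N+:2]#[C:4]C(F)(F)F>>C[n:3]1[c:5](C)[cH:6][n:2][c:4]1C(F)(F)F`, and the tert-butyl member closes in the same way to `C[c:5]1[cH:6][n:2][c:4](C(C)(C)C)[n:3]1C`. Each product holds a five-membered ring. C4-N3 is the one bond that forms, and C4-N2, C6-C5 and C5-N3 change order in the same step. The varied group stands directly on an atom that gains a bond.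

Three things are open. How high is the barrier to closure in each member? How far apart are C4 and N3 at each transition state? Where does each step end?

The height of the barrier is the place to begin. Energies enter here, and unless something else is named, an energy here is an electronic energy at ωB97M-V/def2-TZVP on geometries from B3LYP-D3(BJ)/def2-SVP in the gas phase, and a barrier is counted from the reactant at its lowest located minimum. In the calculation, going from the tert-butyl member to the trifluoromethyl member raises the barrier in electronic energy above the reactant at its lowest located minimum at ωB97M-V/def2-TZVP//B3LYP-D3(BJ)/def2-SVP in the gas phase by 2.4 kcal/mol, from 0.5 kcal/mol to 2.9 kcal/mol.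

The trifluoromethyl member and the tert-butyl member now go side by side at their transition states. Bond changes are described on one footing, and bond orders are Wiberg bond orders in the IAO basis, at B3LYP-D3(BJ)/def2-SVP. Placed along the path, the transition state is early in both members. The bond to look at is the one that forms at the substituted carbon, C4-N3. In the optimised structures, C4-N3 at the transition state of the trifluoromethyl member, 2.76 Å, is longer than that bond at the transition state of the tert-butyl member, 2.68 Å.

The other end of the step comes next. For the two products and their reactants, the reaction energy in electronic energy between the separate, relaxed molecules of the two sides at ωB97M-V/def2-TZVP//B3LYP-D3(BJ)/def2-SVP in the gas phase for the trifluoromethyl member, -68.6 kcal/mol, is lower than that for the tert-butyl member, -63.8 kcal/mol. For the same structures, the barrier in electronic energy above the reactant at its lowest located minimum at B3LYP-D3(BJ)/def2-SVP in the gas phase for the trifluoromethyl member, 3.0 kcal/mol, is higher than that for the tert-butyl member, 1.1 kcal/mol.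

Does the barrier go along with the C4-N3 distance at the transition state in this pair?

In this pair the lower barrier in electronic energy above the reactant at its lowest located minimum at ωB97M-V/def2-TZVP//B3LYP-D3(BJ)/def2-SVP in the gas phase goes with the shorter C4-N3 distance at the transition state.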